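All the forecaster could look at was the drawn step and its list of changing bonds; no calculated number was in view. The step as drawn is `C[C@:8]1([CH:6]=O)[CH:3]=[CH:1][CH:9]=[C:4]1C1CCC1>>C[C:8]1=[C:4](C2CCC2)[CH:9]=[CH:1][C@@H:3]1[CH:6]=O`.

As drawn, from left to right, this step is a [1,5]-sigmatropic shift of an acyl group around a cyclopentadiene ring.

Read the left-hand structure with a pencil. The ring has five carbons. C8 is its one saturated carbon, and it carries a methyl group and the formyl carbon C6. The ring neighbours of C8 are C3, which bears one hydrogen, and C4, which carries the cyclobutyl group. On the right-hand side the formyl group sits on C3, and C8 keeps its methyl group and has a double bond to C4. So C6-C8 breaks, C6-C3 forms, and the ring double bonds move round by one position: C8-C4 rises to a double bond, C1-C9 rises to a double bond, C3-C1 drops to a single bond and C9-C4 drops to a single bond.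

From these drawings alone the forecaster reasoned that the formyl carbon would keep its carbonyl during the shift. It thought that the carbonyl could interact with the ring fragment on the way over. A formyl group should therefore have a lower barrier than a hydrogen or a methyl group on the same ring. For the transition state the forecaster pictured the formyl carbon bridging C8 and C3 with two partial bonds. It expected C6-C3 to be a little longer than C6-C8. It concluded that a gap that small should still be called a central transition state.

Now to the calculation. For the figures that follow, the level is ωB97M-V/def2-TZVP//B3LYP-D3(BJ)/def2-SVP in the gas phase and the energies are given in electronic energy, unless something else is named; a barrier is counted from the reactant at its lowest located minimum. Start with the balance of the step: the calculation gives a reaction energy in electronic energy between the separate, relaxed molecules of the two sides at ωB97M-V/def2-TZVP//B3LYP-D3(BJ)/def2-SVP in the gas phase that comes to 0.1 kcal/mol. Next comes the climb. With the saddle point and the minima on both sides kept as optimised at B3LYP-D3(BJ)/def2-SVP, the barrier in electronic energy above the reactant at its lowest located minimum in the gas phase comes to 14.8 kcal/mol at B3LYP-D3(BJ)/def2-SVP, 14.7 kcal/mol at B3LYP-D3(BJ)/def2-TZVP, 14.1 kcal/mol at M06-2X/6-31G(d), 12.1 kcal/mol at PBE0-D3(BJ)/def2-SVP and 15.7 kcal/mol at ωB97M-V/def2-TZVP. The blind forecast of 22.0 kcal/mol for the barrier in electronic energy above the reactant at its lowest located minimum at ωB97M-V/def2-TZVP//B3LYP-D3(BJ)/def2-SVP in the gas phase came out 6.3 kcal/mol too high.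

The geometry comes next. The new bond finishes with a C6-C3 distance of 1.53 Å at the product end of the path. Back along the path stands a C6-C3 distance of 1.83 Å at the transition state. The forecast of 2.20 Å for C6-C3 came out 0.37 Å too long. The old bond begins with a C6-C8 distance of 1.55 Å at the reactant end of the path, and then comes a C6-C8 distance of 1.84 Å at the transition state. The forecast of 2.10 Å for C6-C8 came out 0.26 Å too long. C6-C3 at the transition state, 1.83 Å, and C6-C8, 1.84 Å, are about the same.

Turning from distances to electrons, bond orders are Wiberg bond orders in the IAO basis and charges are IAO charges, at B3LYP-D3(BJ)/def2-SVP. The two bonds that carry the shift show C6-C3 with a bond order of 0.48 at the transition state and C6-C8 with a bond order of 0.46. Around the ring the calculation has C8-C4 with a bond order of 1.25 and C1-C9 with a bond order of 1.44. The other two ring bonds have C3-C1 with a bond order of 1.30 and C9-C4 with a bond order of 1.40. The formyl carbon shows C6 with a charge of 0.27 e at the reactant end of the path, then C6 with a charge of 0.26 e at the transition state. Its new partner on the ring shows C3 with a charge of -0.16 e at the reactant end of the path, then C3 with a charge of -0.15 e at the transition state.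

What does the path look like? The path runs in one stage, and along the path C6-C8 and C6-C3 change together. How far has each bond come? C6-C3 stands at 50% of its change in bond order at the transition state, and C6-C8 stands at 51% of its change in bond order. At the transition state, C6-C8 and C6-C3 are about equally far along. The optimised structure has a synchronicity of 0.98 at the transition state. The two forming and breaking bonds have made 50% of their change in bond order on average at the transition state. The blind forecast that the transition state would be central holds: this is a central transition state.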